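Two molecules meet in `CC[N+:7](=[CH2:2])[O-:5].CCC/[CH:6]=[CH:8]\C>>CCC[C@@H:6]1[O:5][N:7](CC)[CH2:2][C@@H:8]1C`. On the left, N7 carries an ethyl group and a formal positive charge, O5 carries a formal negative charge, and C2 is a methylene end that bears only hydrogen. In the alkene partner, C6 bears a propyl group and C8 bears a methyl group. The drawn product links O5 to the propyl-bearing C6 and C2 to the methyl-bearing C8. Two bonds form, C2-C8 and O5-C6, so a five-membered ring closes through O5, N7, C2, C8 and C6. C2-N7 drops to a single bond, and C8-C6 drops to a single bond. As drawn, from left to right, this step is a 1,3-dipolar cycloaddition of a nitrone to an alkene.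

The saddle point and the minima on both sides were optimised at B3LYP-D3(BJ)/def2-SVP; the saddle point is endo. Every other level is a single point on those geometries. What barrier does each level assign to this one saddle point, and what reaction energy to the two sides? How far does each barrier stand from the value at the geometry's own level? Unless the sentence names something else, read every energy as electronic energy at B3LYP-D3(BJ)/def2-SVP in the gas phase and every barrier as measured from the separated molecules.

The starting value for this saddle point is a barrier of 9.0 kcal/mol in electronic energy above the separated molecules at B3LYP-D3(BJ)/def2-SVP in the gas phase. The first single point yields a barrier of 16.9 kcal/mol in electronic energy above the separated molecules at B3LYP/def2-SVP//B3LYP-D3(BJ)/def2-SVP in the gas phase. Next stands a barrier of 8.1 kcal/mol in electronic energy above the separated molecules at PBE0-D3(BJ)/def2-SVP//B3LYP-D3(BJ)/def2-SVP in the gas phase. A pair of entries then shares one name and differs in basis set: the pair opens with a barrier of 11.3 kcal/mol in electronic energy above the separated molecules at M06-2X/6-31G(d)//B3LYP-D3(BJ)/def2-SVP in the gas phase, and its partner brings a barrier of 14.1 kcal/mol in electronic energy above the separated molecules at M06-2X/6-311+G(d,p)//B3LYP-D3(BJ)/def2-SVP in the gas phase. The last single point yields a barrier of 14.9 kcal/mol in electronic energy above the separated molecules at ωB97M-V/def2-TZVP//B3LYP-D3(BJ)/def2-SVP in the gas phase.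

Now the energy between the two sides of the equation, with ring closure complete. The starting value here is a reaction energy that comes to -31.3 kcal/mol in electronic energy between the separate, relaxed molecules of the two sides at B3LYP-D3(BJ)/def2-SVP in the gas phase. The single points bring a reaction energy that comes to -25.0 kcal/mol in electronic energy between the separate, relaxed molecules of the two sides at B3LYP/def2-SVP//B3LYP-D3(BJ)/def2-SVP in the gas phase, then a reaction energy that comes to -38.3 kcal/mol in electronic energy between the separate, relaxed molecules of the two sides at PBE0-D3(BJ)/def2-SVP//B3LYP-D3(BJ)/def2-SVP in the gas phase. The pair that differs in basis set brings a reaction energy that comes to -41.6 kcal/mol in electronic energy between the separate, relaxed molecules of the two sides at M06-2X/6-31G(d)//B3LYP-D3(BJ)/def2-SVP in the gas phase, then a reaction energy that comes to -35.5 kcal/mol in electronic energy between the separate, relaxed molecules of the two sides at M06-2X/6-311+G(d,p)//B3LYP-D3(BJ)/def2-SVP in the gas phase. The last entry is a reaction energy that comes to -35.1 kcal/mol in electronic energy between the separate, relaxed molecules of the two sides at ωB97M-V/def2-TZVP//B3LYP-D3(BJ)/def2-SVP in the gas phase.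

The shifts of the barrier against the geometry's own level come in the same order of levels. For the first single point, going from B3LYP-D3(BJ)/def2-SVP to B3LYP/def2-SVP//B3LYP-D3(BJ)/def2-SVP, in electronic energy in the gas phase, raises the barrier, counted from the separated molecules, by 7.9 kcal/mol. In the next case, going from B3LYP-D3(BJ)/def2-SVP to PBE0-D3(BJ)/def2-SVP//B3LYP-D3(BJ)/def2-SVP, in electronic energy in the gas phase, moves the barrier, counted from the separated molecules, by 0.9 kcal/mol: the two values count as about the same. Within the pair, going from B3LYP-D3(BJ)/def2-SVP to M06-2X/6-31G(d)//B3LYP-D3(BJ)/def2-SVP, in electronic energy in the gas phase, raises the barrier, counted from the separated molecules, by 2.3 kcal/mol. For its partner, going from B3LYP-D3(BJ)/def2-SVP to M06-2X/6-311+G(d,p)//B3LYP-D3(BJ)/def2-SVP, in electronic energy in the gas phase, raises the barrier, counted from the separated molecules, by 5.1 kcal/mol. For the last single point, going from B3LYP-D3(BJ)/def2-SVP to ωB97M-V/def2-TZVP//B3LYP-D3(BJ)/def2-SVP, in electronic energy in the gas phase, raises the barrier, counted from the separated molecules, by 5.9 kcal/mol.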